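`C[C@H:7]1[CH:1]=[C:2](c2ccoc2)[CH2:9][C:3](=O)[O:5]1`

Start with the labels C9-C3 and C7-O5 in this reaction, and ask yourself what has to be made and what has to be broken: `C[C@H:7]1[CH:1]=[C:2](c2ccoc2)[CH2:9][C:3](=O)[O:5]1>>C/[CH:7]=[CH:1]\[C:2](c1ccoc1)=[CH2:9].O=[C:3]=[O:5]`. As drawn, from left to right, this step is a retro-hetero-Diels-Alder loss of carbon dioxide from a 3,6-dihydro-2-pyranone to a diene.

What are you looking at on the left? A six-membered ring, closed by C7, C1, C2, C9, C3 and O5. O5 is the ring oxygen, bonded to both C3 and C7. C3 is a carbonyl carbon: it carries a second oxygen outside the ring, doubly bonded, and it is also bonded to the methylene carbon C9. C7 is the one stereocentre of the molecule, and it bears a methyl group and a hydrogen. C1 bears a hydrogen and is doubly bonded to C2. And C2? It bears a furan ring, attached through a ring carbon that has no bond to the furan oxygen.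

Which bonds go? C9-C3 breaks, and C7-O5 breaks. That opens the ring at two places and releases the fragment of C3, O5 and the carbonyl oxygen. Is any new pair of atoms joined? None is; the remaining changes are all in bonds that already exist. C9-C2 rises to a double bond, and C1-C7 rises to a double bond. O5-C3 rises to a double bond as well, which gives C3 two double bonds to oxygen. C2-C1 drops to a single bond. In the open-chain diene, C9 is a terminal methylene, the stereocentre at C7 is lost, and the methyl group on C7 stands cis to C2 across the new double bond.

Both barriers are electronic energies in the gas phase, counted from the reactant at its lowest located minimum, on geometries from B3LYP-D3(BJ)/def2-SVP. -1.3 kcal/mol: by so much this step's barrier moves from M06-2X/def2-TZVP, 48.2 kcal/mol, to ωB97M-V/def2-TZVP, 46.9 kcal/mol. Its class, 476 steps computed alike, has a median of -1.4 kcal/mol for that change, with eight of ten from -1.8 kcal/mol to -0.9 kcal/mol: this step lies inside that span. In eight of ten or more of these steps the class's median, added to the barrier at M06-2X/def2-TZVP, gave the barrier at ωB97M-V/def2-TZVP to within 0.5 kcal/mol: on a next step of the class computed alike allow for that much. This step's own sum, 46.8 kcal/mol, misses its barrier at ωB97M-V/def2-TZVP by 0.1 kcal/mol: within the allowance.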